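`C[C:6]1=[C:5](c2ccccc2Cl)[CH2:9][C:2](=[O:3])[CH2:4]1`

Question: with C9-C2 and C4-C2 to be broken in `C[C:6]1=[C:5](c2ccccc2Cl)[CH2:9][C:2](=[O:3])[CH2:4]1>>C[C:6]([C:5](c1ccccc1Cl)=[CH2:9])=[CH2:4].[C-:2]#[O+:3]`, what stands on each side of this step, and how does the step stand in its class?

As drawn, from left to right, this step is a cheletropic loss of carbon monoxide from a cyclic ketone to a diene.

The reactant `C[C:6]1=[C:5](c2ccccc2Cl)[CH2:9][C:2](=[O:3])[CH2:4]1` is a ketone with a five-membered ring that also holds one carbon-carbon double bond. Its carbonyl carbon C2 carries O3 and has C9 and C4 as ring neighbours, both of them methylene carbons. C9 is bonded to C5 and C4 to C6, and C5 and C6 are the two ends of the ring double bond. C5 bears an ortho-chlorophenyl group and C6 a methyl group. On the product side stand two molecules. One is the open-chain diene `[CH2:4]=[C:6](C)[C:5](=[CH2:9])c1ccccc1Cl`, with C9 and C4 as its methylene ends. The other is carbon monoxide, `[C-:2]#[O+:3]`, made of C2 and O3, with a formal negative charge on C2 and a formal positive charge on O3. Between atoms that are unbonded in the reactant, no new bond appears. C9-C5 rises to a double bond, and C6-C4 rises to a double bond as well, while C5-C6 drops to a single bond. C2-O3, drawn double in the ketone, is drawn triple in the product.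

Each reaction energy is taken between the separate, relaxed molecules of the two sides; the comparison is of electronic energies in the gas phase; both levels are run on one set of geometries, from B3LYP-D3(BJ)/def2-SVP. For this step the calculation gives a reaction energy of 30.3 kcal/mol at B3LYP/def2-SVP and of 32.8 kcal/mol at B3LYP-D3(BJ)/def2-SVP; that is a shift of +2.5 kcal/mol. In this class, with 454 steps counted, the shift has a median of +3.7 kcal/mol, eight of ten from +2.7 kcal/mol to +4.2 kcal/mol; this step, one of those counted, lies under that span. Given a further step of the class, add 3.7 kcal/mol to its reaction energy at B3LYP/def2-SVP to estimate the one at B3LYP-D3(BJ)/def2-SVP, allowing 1.0 kcal/mol, that span's farthest reach from its median; such a margin covers the move from one level to the other and says nothing of the error left at the second. Worked on this step, 30.3 kcal/mol plus 3.7 kcal/mol makes 34.0 kcal/mol; at B3LYP-D3(BJ)/def2-SVP the calculation gives 32.8 kcal/mol; the difference, 1.2 kcal/mol, is outside the margin. With the geometries unchanged, a better level, ωB97M-V/def2-TZVP, gives this step a reaction energy of +27.0 kcal/mol.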